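`c1csc(/[CH:1]=[CH:5]/[CH:7]=[CH2:2])c1.C[N:4]=[O:6]`

Two bonds have to be made here: C2-N4 forms and C1-O6 forms. They join the ends of the diene `[CH2:2]=[CH:7]/[CH:5]=[CH:1]/c1cccs1` to the nitrogen and oxygen of `C[N:4]=[O:6]`. Within the diene, C2-C7 drops to a single bond, C5-C1 drops to a single bond, and C7-C5 rises to a double bond. N4-O6 drops to a single bond as well. The product `C[N:4]1[CH2:2][CH:7]=[CH:5][C@H:1](c2cccs2)[O:6]1` carries the thiophene ring on C1, next to the ring oxygen, and the methyl group stays on N4. At the transition state the reacting atoms form a ring of six atoms, and the arrangement is endo.

What I want as a synthetic chemist is one figure for the climb. How high is it, and what does that figure depend on? A convention comes before any energy: barriers are counted from the separated molecules; unless something else is named they are given in electronic energy, in the gas phase, at ωB97M-V/def2-TZVP//B3LYP-D3(BJ)/def2-SVP. On that footing the saddle point stands for a 12.3 kcal/mol barrier in electronic energy above the separated molecules at ωB97M-V/def2-TZVP//B3LYP-D3(BJ)/def2-SVP in the gas phase.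

What happens when the kind of energy changes? With vibrations at their ground level included, the same saddle point means a 14.8 kcal/mol barrier in electronic energy with zero-point energy above the separated molecules at ωB97M-V/def2-TZVP//B3LYP-D3(BJ)/def2-SVP in the gas phase. The next kind along is a 13.8 kcal/mol barrier in enthalpy above the separated molecules at ωB97M-V/def2-TZVP//B3LYP-D3(BJ)/def2-SVP in the gas phase. The step after that is the one to watch, and the computed figure is a 27.4 kcal/mol barrier in free energy (harmonic, 1 atm) above the separated molecules at ωB97M-V/def2-TZVP//B3LYP-D3(BJ)/def2-SVP in the gas phase. How are the softest vibrations handled? With the alternative treatment the calculation returns a 28.0 kcal/mol barrier in free energy (low modes after Grimme, 1 atm) above the separated molecules at ωB97M-V/def2-TZVP//B3LYP-D3(BJ)/def2-SVP in the gas phase.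

Then there is the standard state. For a dissolved species the reference is a fixed concentration of one mole per litre in place of a fixed gas pressure. With the harmonic treatment, that reference leads to a 25.5 kcal/mol barrier in free energy (harmonic, 1 M) above the separated molecules at ωB97M-V/def2-TZVP//B3LYP-D3(BJ)/def2-SVP in the gas phase. With the other treatment of the soft vibrations it leads to a 26.1 kcal/mol barrier in free energy (low modes after Grimme, 1 M) above the separated molecules at ωB97M-V/def2-TZVP//B3LYP-D3(BJ)/def2-SVP in the gas phase.

The remaining question is where the count begins. From which starting point do I count? Starting at the complex of the two partners, the optimised structures yield a 14.0 kcal/mol barrier in electronic energy above the complex of the two partners at ωB97M-V/def2-TZVP//B3LYP-D3(BJ)/def2-SVP in the gas phase. The free energy from the same starting point is an 18.8 kcal/mol barrier in free energy (harmonic, 1 M) above the complex of the two partners at ωB97M-V/def2-TZVP//B3LYP-D3(BJ)/def2-SVP in the gas phase. How far apart do the two zeros lie at the level of the geometries themselves? There, counted from the complex of the two partners the barrier in electronic energy at B3LYP-D3(BJ)/def2-SVP in the gas phase is 3.2 kcal/mol higher than counted from the separated molecules. The depth of the complex is no sharp number here: in a double-zeta basis close partners borrow each other's basis functions, and that lowers both the complex and the transition state by a few kcal/mol against the separated molecules.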